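`[H]/[N:5]=[NH+:8]/[CH2-:3].O=[C:7](O)[NH2:1]`

Let us start with the ring of five atoms in which the bonds change at the saddle point: C3, N8 and N5 from one molecule, N1 and C7 from the other. We draw the two reactants side by side, `[H]/[N:5]=[NH+:8]/[CH2-:3]` and `O=[C:7](O)[NH2:1]`. In the three-atom partner, C3 is a methylene end with a formal negative charge, N8 in the middle bears the formal positive charge, and N5 is drawn with a double bond to N8. In the other molecule, C7 is the carbonyl carbon, bonded to a hydroxyl group and to the amino nitrogen N1.

Now we look at the product, `O=[C:7](O)[CH2:3][NH:8][NH:5][NH2:1]`. C3-C7 forms, so the methylene carbon ends up next to the acid group. N5-N1 forms, giving a chain of three nitrogens. C7-N1 breaks. N5-N8 drops to a single bond. In effect the three-atom unit slips in between C7 and N1.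

The saddle point and the minima on both sides are optimised at B3LYP-D3(BJ)/def2-SVP, and the other levels are single points on those structures. What do we want to know? How high is the barrier, and how does the number move when we change the level on this one saddle point?

Before any energy goes on the board, our convention: energies are given in electronic energy at B3LYP-D3(BJ)/def2-SVP in the gas phase, unless something else is named, and a barrier is counted from the separated molecules.

We take the shifts one level at a time, beginning with the same method minus its correction term: set against B3LYP-D3(BJ)/def2-SVP, B3LYP/def2-SVP//B3LYP-D3(BJ)/def2-SVP raises the barrier, counted from the separated molecules, by 5.4 kcal/mol, both in electronic energy in the gas phase. Going on to the next level, set against B3LYP-D3(BJ)/def2-SVP, M06-2X/def2-TZVP//B3LYP-D3(BJ)/def2-SVP raises the barrier, counted from the separated molecules, by 3.1 kcal/mol, both in electronic energy in the gas phase. For the third one, set against B3LYP-D3(BJ)/def2-SVP, ωB97M-V/def2-TZVP//B3LYP-D3(BJ)/def2-SVP moves the barrier, counted from the separated molecules, by 0.4 kcal/mol, which counts as about the same, both in electronic energy in the gas phase.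

Then we write the barriers themselves underneath, in that order of levels: the barrier in electronic energy above the separated molecules in the gas phase, always with the saddle point and the minima on both sides as optimised at B3LYP-D3(BJ)/def2-SVP, comes to 36.4 kcal/mol at B3LYP-D3(BJ)/def2-SVP, 41.8 kcal/mol at B3LYP/def2-SVP, 39.4 kcal/mol at M06-2X/def2-TZVP and 36.8 kcal/mol at ωB97M-V/def2-TZVP.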